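Six atoms make up the ring at the saddle point of this step, and the reaction as drawn tells which ones they are: `C1[C@@H:9]2[CH2:1]O[CH2:4][C@H:5]12>>C1[CH:9]=[CH:1]O[CH:4]=[CH:5]1.[H][H]`. Followed round by their labels, they are C1, C9, C5, C4, then the hydrogens H4 and H1.

As a synthetic chemist I start from the drawing. The starting material has a three-membered carbon ring fused to a five-membered ring that holds the oxygen, and the two rings share C5-C9. C5-C9 breaks, so the two rings open into one six-membered ring, with the oxygen between C1 and C4 and the methylene carbon still in the ring. C1-H1 and C4-H4 break as well. H4-H1 forms, and that new molecule leaves as dihydrogen. C1-C9 rises to a double bond, and so does C5-C4.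

How much energy does it take to reach this saddle point? How much does that number depend on the level it is quoted at? And what becomes of the reaction energy from one level to the next?

The saddle point and the minima on both sides were optimised at B3LYP-D3(BJ)/def2-SVP, and each other level here is a single point on those structures. For the numbers below, the level is B3LYP-D3(BJ)/def2-SVP in the gas phase and the energies are given in electronic energy, unless something else is named; a barrier is counted from the minimum at the reactant end of the path.

Two other levels come next. The first keeps the basis set, and going from B3LYP-D3(BJ)/def2-SVP to B3LYP/def2-SVP//B3LYP-D3(BJ)/def2-SVP, in electronic energy in the gas phase, raises the barrier, counted from the minimum at the reactant end of the path, by 1.4 kcal/mol. The second changes both the functional and the basis set, and going from B3LYP-D3(BJ)/def2-SVP to ωB97M-V/def2-TZVP//B3LYP-D3(BJ)/def2-SVP, in electronic energy in the gas phase, raises the barrier, counted from the minimum at the reactant end of the path, by 5.9 kcal/mol.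

For the step that opens the bicycle and sets dihydrogen free, keeping the structures of the saddle point and of the minima on both sides as B3LYP-D3(BJ)/def2-SVP gave them, the barrier in electronic energy above the minimum at the reactant end of the path in the gas phase is 78.0 kcal/mol at B3LYP-D3(BJ)/def2-SVP, 79.4 kcal/mol at B3LYP/def2-SVP and 83.9 kcal/mol at ωB97M-V/def2-TZVP.

Now the two ends of the path. The step from the bicycle to the six-membered ring and dihydrogen carries an 18.8 kcal/mol reaction energy in electronic energy between the minima at the two ends of the path at B3LYP-D3(BJ)/def2-SVP in the gas phase. With the first of the single points, the same step carries an 18.9 kcal/mol reaction energy in electronic energy between the minima at the two ends of the path at B3LYP/def2-SVP//B3LYP-D3(BJ)/def2-SVP in the gas phase. The second single point gives it a 22.5 kcal/mol reaction energy in electronic energy between the minima at the two ends of the path at ωB97M-V/def2-TZVP//B3LYP-D3(BJ)/def2-SVP in the gas phase.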